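What the forecaster could see: the two structures, which bonds change, the level, the medium and what was asked. What it could not see: any number from the calculation. Start where it started, with the drawing: `COc1cccc([C:1]2=[CH:4][C@H:6]([SiH3:5])[CH:8]=[CH:2]2)c1>>COc1cccc([C:1]2=[CH:2][C@@H:8]([SiH3:5])[CH:6]=[CH:4]2)c1`.

Reading the left side, there is a ring of five carbons: C1, C4, C6, C8 and C2. C1 bears the methoxyphenyl group and is double-bonded to C4. C8 is double-bonded to C2. C6 is the one saturated ring carbon, and it bears the silyl group through Si5 along with one hydrogen. C4, C8 and C2 each carry one hydrogen, and C1 carries none.

On the right side the silyl group stands on C8, the ring neighbour of C6, and C8 is now the saturated carbon. The aryl group stays on C1, which is two bonds from C6 on the left and two bonds from C8 on the right. Si5-C8 forms and Si5-C6 breaks. In the drawing, C8-C2 and C1-C4 each drop to a single bond, while C6-C4 and C2-C1 each rise to a double bond.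

As drawn, from left to right, this step is a [1,5]-sigmatropic shift of a silyl group around a cyclopentadiene ring.

From these structures the forecaster reasoned that the two sides were one constitution in two mirror forms. It concluded that the step should be thermoneutral, and that the transition state should be symmetric between the two silicon-carbon bonds and central along the path. The forecaster pictured silicon bridging C6 and C8 with both bonds stretched past a normal silicon-carbon single bond. The forecaster argued that large, polarisable silicon would hypercoordinate readily and would migrate well. The methoxyphenyl group on C1 was thought to be remote from the migrating ends, and it should neither raise nor lower the barrier much. The forecaster reasoned that the long and soft bonds of silicon should help keep the barrier down. It guessed one value for the barrier and one value for each of the two silicon-carbon distances at the transition state.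

So three questions go to the calculation: how high is the barrier, how long are the two bonds at the saddle point, and where along the path does the saddle point sit?

Energies come up next. What follows is electronic energy at ωB97X-D/def2-SVP on geometries from B3LYP-D3(BJ)/def2-SVP in the gas phase wherever nothing else is named, with each barrier counted from the reactant at its lowest located minimum. The path has a single stage. For the step as a whole the calculation gives a reaction energy of 0.0 kcal/mol in electronic energy between the separate, relaxed molecules of the two sides at ωB97X-D/def2-SVP//B3LYP-D3(BJ)/def2-SVP in the gas phase. The climb comes out as a 14.3 kcal/mol barrier in electronic energy above the reactant at its lowest located minimum at ωB97X-D/def2-SVP//B3LYP-D3(BJ)/def2-SVP in the gas phase. The blind forecast of 16.0 kcal/mol for the barrier in electronic energy above the reactant at its lowest located minimum at ωB97X-D/def2-SVP//B3LYP-D3(BJ)/def2-SVP in the gas phase came out 1.7 kcal/mol too high, which counts as a hit.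

Now the distances, taking the bond that goes. On the breaking side there stands an Si5-C6 distance of 1.92 Å at the reactant end of the path, then an Si5-C6 distance of 2.16 Å at the transition state. The forecast of 2.42 Å for Si5-C6 came out 0.26 Å too long. Seen from the other end, the forming side runs from an Si5-C8 distance of 1.92 Å at the product end of the path back to an Si5-C8 distance of 2.16 Å at the transition state. The forecast of 2.42 Å for Si5-C8 came out 0.26 Å too long.

Lengths alone leave the electrons out of it. The bond orders are of Wiberg's kind, in the IAO basis and the charges are IAO charges, at B3LYP-D3(BJ)/def2-SVP. Charges come next, each atom set beside its own value in the reactant. The silicon itself goes from a charge of 0.65 e on Si5 at the reactant end of the path to a charge of 0.68 e on Si5 at the transition state. The carbon it leaves goes from a charge of -0.35 e on C6 at the reactant end of the path to a charge of -0.24 e on C6 at the transition state. The carbon it moves to goes from a charge of -0.16 e on C8 at the reactant end of the path to a charge of -0.24 e on C8 at the transition state.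

Then the ring bonds, which the drawing can only show as single or double. Around the ring, the optimised structure has a bond order of 1.35 for C6-C4 beside a bond order of 1.35 for C8-C2. At C1, where the aryl group sits, stand a bond order of 1.39 for C2-C1 and a bond order of 1.39 for C1-C4. The two bonds to silicon carry a bond order of 0.43 for Si5-C8 and a bond order of 0.43 for Si5-C6.

How far have those two bonds come? Si5-C8 stands at 50% of its change in bond order, and Si5-C6 stands at 50% of its change in bond order. The two forming and breaking bonds have made 50% of their change in bond order on average. The blind forecast that the transition state would be central holds: the saddle point is central.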